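In `C[Si](C)(C)c1ccc[n:1]c1`, two ring carbons, each with one hydrogen, flank the reacting nitrogen N1, which carries no substituent, and the trimethylsilyl group sits on the ring carbon beyond one of them. Its partner `[CH2:4]1[O:9][O:2]1` is a three-membered ring of C4, O9 and O2, with two hydrogens on C4 and the two oxygens bonded to each other. Written out, the step is `C[Si](C)(C)c1ccc[n:1]c1.[CH2:4]1[O:9][O:2]1>>C[Si](C)(C)c1ccc[n+:1]([O-:9])c1.[CH2:4]=[O:2]`. As drawn, from left to right, this step is an oxidation of a pyridine at nitrogen to its N-oxide by a dioxirane. A new bond, N1-O9, forms between the ring nitrogen and O9. The three-membered ring opens at both bonds of O9: O9-O2 breaks and O9-C4 breaks. The bond between the two remaining ring atoms is then all that holds them, and O2-C4 rises to a double bond. In the product O9 stands on N1, with a formal positive charge on N1 and a formal negative charge on O9, while C4 and O2 leave as formaldehyde, a separate molecule. Electronic energies in the gas phase, barriers from the separated molecules; both levels on geometries from B3LYP-D3(BJ)/def2-SVP. The barrier of this step: 8.6 kcal/mol at B3LYP-D3(BJ)/def2-SVP; 8.8 kcal/mol at B3LYP-D3(BJ)/def2-TZVP; the move, +0.2 kcal/mol. Computed alike, 33 steps of its class show a median move of +0.9 kcal/mol; eight of ten are found in the span from +0.2 kcal/mol to +2.2 kcal/mol: this step lies at the lower edge of that span. Here the allowance outweighs the class's median move, +0.9 kcal/mol; take the barrier at B3LYP-D3(BJ)/def2-SVP of a next step computed alike and add the median of its class; the barrier at B3LYP-D3(BJ)/def2-TZVP should lie within 1.3 kcal/mol of that: of the steps counted, eight of ten or more bear that out. With nothing added this step's barriers at B3LYP-D3(BJ)/def2-SVP and at B3LYP-D3(BJ)/def2-TZVP lie 0.2 kcal/mol apart; adding the median gives 9.5 kcal/mol and leaves 0.7 kcal/mol: within the allowance; here the barrier at B3LYP-D3(BJ)/def2-SVP taken as it is lies nearer than the sum. None of the 33 steps counted is this step.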